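How high is the barrier of the step `CC(C)(C)C[NH2:3].C=[CH:6][CH:2]=O>>CC(C)(C)C[NH:3][CH:2]=O.C=[CH2:6]`, where does its correction stand among those of its class, and what margin belongs on a further step of that class?

The ring of four reacting atoms at the saddle point is made up of N3, H3, C6 and C2. The steps of one class all share one pattern of changing bonds between the same elements; in this step a carbon-hydrogen bond forms, a carbon-nitrogen bond forms, a carbon-carbon bond breaks and a hydrogen-nitrogen bond breaks; the members are steps that start from two molecules, taken from a public data set and computed anew. The class takes in which changing bonds share an atom and leaves out all else in a structure; in size the members go up to 10 non-hydrogen atoms.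

The amine `CC(C)(C)C[NH2:3]` has N3 as its nitrogen, bonded to a methylene carbon and to two hydrogens, and H3 is one of these two. The methylene carbon carries a tert-butyl group. The partner `C=[CH:6][CH:2]=O` is propenal, an aldehyde with a vinyl group on its carbonyl carbon. C2 is that carbonyl carbon: it bears a double bond to oxygen, one hydrogen and a single bond to C6. C6 is the inner carbon of the vinyl group: it bears one hydrogen and a double bond to a terminal methylene carbon. Both molecules are neutral as drawn. N3-H3 breaks at the amine nitrogen, and C2-C6 breaks between the carbonyl carbon and the vinyl group. H3-C6 forms at the inner vinyl carbon, and N3-C2 forms between the amine nitrogen and the carbonyl carbon. In the formamide `CC(C)(C)C[NH:3][CH:2]=O`, N3 now bears C2, the methylene carbon and one hydrogen, and in the ethene `C=[CH2:6]`, C6 now bears two hydrogens.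

Measured from the separated molecules, the two barriers share one level, B3LYP-D3(BJ)/def2-SVP, which also gave geometries and harmonic frequencies; each gas counts as ideal, 1 atm, 298.15 K; in this class two molecules meet at the saddle point. A free energy of activation holds more than the electronic barrier: the changes in zero-point energy and thermal enthalpy, and the entropy change times minus the temperature. For this step the calculation gives 56.1 kcal/mol in electronic energy and 65.6 kcal/mol in free energy: its correction is +9.5 kcal/mol. The entropy term alone comes to +12.1 kcal/mol: at the saddle point two molecules move as one unit, and free motion has turned into vibration. Four in five of 88 counted steps of the class show a correction from +8.3 kcal/mol to +11.2 kcal/mol, median +9.7 kcal/mol; this step's correction lies inside that range. With 9.7 kcal/mol added, the electronic barrier met the barrier in free energy within 1.5 kcal/mol in at least four of five counted steps; the same serves for a further step of the class. On this step the rule predicts 65.8 kcal/mol, the calculation finds 65.6 kcal/mol, 0.2 kcal/mol away, inside the margin.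

How often such an estimate holds was counted on some computed cases of the class; for further cases it may hold less often.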